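Look at the two structures with me, `C[C-:3]=[N+:9]=[N:7][CH2:8][CH3:2]` going to `[CH2:8]=[N:7][N:9]=[C:3](C)[CH3:2]`, and ask what a forecaster who saw nothing else thought on first sight. The forecaster pictured a methyl group handed across the backbone within one molecule. You can read the bookkeeping off the drawing yourself: C2 is bonded to C8 in the reactant and to C3 in the product. C2-C8 breaks and C2-C3 forms. The atoms C3, N9, N7 and C8 make up the chain, and C2 bridges its two ends.

How did the reasoning go on from there? The forecaster reasoned that a charge-separated reactant with a formal carbanion at C3 should lie high in energy. It reasoned that the neutral product should lie much lower. From that gap the forecaster expected a transition state that would look like the reactant, with the breaking bond only moderately stretched and the forming bond still long. On the height of the barrier, the forecaster argued that moving a saturated carbon through a small cyclic arrangement should be costly. It thought that the nucleophilic carbon C3 and a push from the lone pair on N7 would take something off that cost.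

Now to the calculation, geometry to begin with. Where does the migrating carbon stand at the saddle point? The optimised structure has C2-C3 measuring 2.11 Å at the transition state. The forecast of 2.35 Å for C2-C3 is 0.24 Å longer than the calculated value. For the bond to the old partner, the same structure shows C2-C8 measuring 1.95 Å. On this second distance, the forecast of 2.05 Å for C2-C8 is 0.10 Å longer than the calculated value and counts as a hit.

How far have the two bonds come by then? A word on definitions is needed here: charges are IAO charges and bond orders are Wiberg bond orders in the IAO basis, at B3LYP-D3(BJ)/def2-SVP. By that count, C2-C3 has made 42% of its change in bond order at the transition state, and C2-C8 has made 43% of its change in bond order. The bond orders themselves are C2-C3 with a bond order of 0.43 and C2-C8 with a bond order of 0.58. As for where the saddle point lies on the way from reactant to product, the blind forecast that the transition state would be early does not hold: the saddle point is central.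

That leaves the energies, and you need the convention for them: barriers are counted from the minimum at the reactant end of the path; unless something else is named they are given in electronic energy, in the gas phase, at ωB97M-V/def2-TZVP//B3LYP-D3(BJ)/def2-SVP. What does the whole step release? The calculation finds a -32.0 kcal/mol reaction energy in electronic energy between the minima at the two ends of the path at ωB97M-V/def2-TZVP//B3LYP-D3(BJ)/def2-SVP in the gas phase. And how high is the climb to the saddle point? It comes out as a 54.5 kcal/mol barrier in electronic energy above the minimum at the reactant end of the path at ωB97M-V/def2-TZVP//B3LYP-D3(BJ)/def2-SVP in the gas phase. The blind forecast of 32.0 kcal/mol for the barrier in electronic energy above the minimum at the reactant end of the path at ωB97M-V/def2-TZVP//B3LYP-D3(BJ)/def2-SVP in the gas phase lies 22.5 kcal/mol under the calculated value.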